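A: The forecaster saw the two drawn structures, the list of bonds that change, and the method to be used. It saw no computed number. The reactant is `[H]/N=[C:5]1\[C@@H:7]([NH2:2])[C@@H:6]1C`, a three-membered ring of C5, C6 and C7. C5 carries the exocyclic imine, C7 the amino group with N2, and C6 a methyl group.

B: And the product?

A: `[H]/N=[C:5](/[CH:7]=[CH:6]\C)[NH2:2]`, an open chain. In the drawn structures C5-C6 breaks, N2-C7 breaks and C5-N2 forms. C7-C6 rises to a double bond. The amino group sits on C7 in the reactant and on C5 in the product.

B: Which atoms make up the reacting ring at the saddle point?

A: Four of them: C5, C6, C7 and N2.

B: How did the forecaster reason toward a geometry?

A: The forecaster reasoned that the imine should make its carbon electrophilic, so that the nitrogen lone pair could reach over to it while the old carbon-nitrogen bond loosened. It reasoned that the electrons of the opening ring bond would build the new double bond. The forecaster pictured the nitrogen bridging the two carbons, with the forming bond expected to be the longer of the two carbon-nitrogen contacts.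

B: And the position of the transition state?

A: The forecaster argued that a strongly energy-releasing step should not have a late transition state. It reasoned that three bonds reorganising at once should keep it from being very early, so it guessed central.

B: The barrier?

A: The forecaster thought that making nitrogen bridge two bonded carbons while a ring bond also opens would cost much reorganisation energy, and it expected the barrier to show that cost.

B: Now the saddle point itself. What are the distances?

A: The calculation gives 2.04 Å for C5-C6 and 1.61 Å for N2-C7 and 1.54 Å for C5-N2 at the transition state. On the two bonds to nitrogen: C5-N2 at the transition state, 1.54 Å, is shorter than N2-C7, 1.61 Å. The forecaster's guess that the forming bond would be the longer of the two does not hold.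

B: Distances alone do not tell how much bonding there is. What is the measure?

A: For that, the bond orders are of Wiberg's kind, in the IAO basis and the charges are IAO charges, at B3LYP-D3(BJ)/def2-SVP on the data set's geometries. The calculation gives C5-C6 with a bond order of 0.37 at the transition state and C7-C6 with a bond order of 1.09. On how much each has changed: C5-C6 has made 64% of its change in bond order, and C5-N2 has made 63% of its change in bond order.

B: And the old bond to nitrogen?

A: There, N2-C7 has made 28% of its change in bond order. Over all three, the three forming and breaking bonds have made 52% of their change in bond order on average.

B: Where does the charge sit?

A: The calculation puts 0.24 e on C5 and -0.34 e on C6.

B: Then the energies. What is the convention?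

A: In what comes next, barriers are counted from the reactant as the data set optimised it on its own; unless something else is named they are given in electronic energy, in the gas phase, at B3LYP-D3/TZVP. The energies are the RGD1 data set's own, at B3LYP-D3/TZVP; the set assigned the saddle point to this reaction with a trained classifier and reports no path followed from it at a DFT level; bond orders and charges are ours, at B3LYP-D3(BJ)/def2-SVP on the data set's geometries. The data set lists this step in the opposite direction: the side told here as the reactant is the one that it lists as the product, and the barrier told here is counted from the data set's own energies of the saddle point and of that side.

B: How high is the climb?

A: The calculation gives a barrier in electronic energy at B3LYP-D3/TZVP in the gas phase (above the reactant as the data set optimised it on its own) that comes to 69.1 kcal/mol.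

B: And between the two sides?

A: It gives a reaction energy in electronic energy at B3LYP-D3/TZVP in the gas phase (between the molecules of the two sides, each as the data set optimised it on its own) that comes to -36.4 kcal/mol. For the way back it gives a reverse barrier in electronic energy at B3LYP-D3/TZVP in the gas phase (above the product as the data set optimised it on its own) that comes to 105.5 kcal/mol.

B: Take the verdicts one at a time. The barrier?

A: On the barrier: the blind forecast of 50.0 kcal/mol for the barrier in electronic energy at B3LYP-D3/TZVP in the gas phase (above the reactant as the data set optimised it on its own) came out 19.1 kcal/mol too low.

B: The position of the transition state?

A: On that: the blind forecast that the transition state would be central holds: the transition state is central.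

B: The breaking bond to nitrogen?

A: On N2-C7: the blind forecast of 1.75 Å for N2-C7 at the transition state came out 0.14 Å too long, which counts as a hit.

B: The forming one?

A: On C5-N2: the forecast of 2.00 Å for C5-N2 came out 0.46 Å too long.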